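The question: how high is the barrier for the loss of dinitrogen from `[N-:3]=[N+:9]=[CH:5][C:2](=O)[CH2:6]Oc1ccccc1`, and which number does "the barrier" stand for?

C5 carries one hydrogen and the diazo group, with N9 bonded to it and N3 at the end of the chain. C5 is also bonded to the carbonyl carbon C2. C2 carries C6, a methylene carbon that bears the phenoxy group through its oxygen. On the way to the products, C5-N9 breaks, C6-C2 breaks and C6-C5 forms, so C6 moves from C2 to C5 while N3 and N9 leave as dinitrogen. N3-N9 rises to a triple bond, C2-C5 rises to a double bond, and C2 ends as the central carbon of a ketene.

As drawn, from left to right, this step is a Wolff rearrangement.

The forecaster reasoned that the decisive cost would be pushing dinitrogen off C5 before C6 had bonded to it. It reasoned that conjugation of the diazo carbon with the carbonyl should stabilise the reactant and raise the barrier. The forecaster thought that the ether oxygen beside C6 might ease the shift a little. A primary carbon should still migrate only moderately well. For the overall energy, the forecaster argued that dinitrogen and the ketene should outweigh the loss of the conjugated reactant. It expected a clearly downhill step. It expected somewhat less release because this ketene should have no special stabilisation.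

For every energy from here on, the level is ωB97M-V/def2-TZVP//B3LYP-D3(BJ)/def2-SVP in the gas phase and the energies are given in electronic energy, unless something else is named; a barrier is counted from the reactant at its lowest located minimum. The calculation finds a barrier in electronic energy above the reactant at its lowest located minimum at ωB97M-V/def2-TZVP//B3LYP-D3(BJ)/def2-SVP in the gas phase that comes to 39.7 kcal/mol. On the height of this saddle point, the blind forecast of 27.0 kcal/mol for the barrier in electronic energy above the reactant at its lowest located minimum at ωB97M-V/def2-TZVP//B3LYP-D3(BJ)/def2-SVP in the gas phase came out 12.7 kcal/mol too low. For the overall step, the calculation arrives at a -33.1 kcal/mol reaction energy in electronic energy between the separate, relaxed molecules of the two sides at ωB97M-V/def2-TZVP//B3LYP-D3(BJ)/def2-SVP in the gas phase. The blind forecast of -19.0 kcal/mol for the reaction energy in electronic energy between the separate, relaxed molecules of the two sides at ωB97M-V/def2-TZVP//B3LYP-D3(BJ)/def2-SVP in the gas phase came out 14.1 kcal/mol too high.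

The same saddle point can be quoted in other kinds of energy. Zero-point energy is the vibrational energy that a molecule retains even in its lowest vibrational state. Including it leads to a barrier in electronic energy with zero-point energy above the reactant at its lowest located minimum at ωB97M-V/def2-TZVP//B3LYP-D3(BJ)/def2-SVP in the gas phase that comes to 36.0 kcal/mol. Enthalpy comes next, with a barrier in enthalpy above the reactant at its lowest located minimum at ωB97M-V/def2-TZVP//B3LYP-D3(BJ)/def2-SVP in the gas phase that comes to 36.7 kcal/mol. Free energy in its harmonic form gives a barrier in free energy (harmonic, 1 atm) above the reactant at its lowest located minimum at ωB97M-V/def2-TZVP//B3LYP-D3(BJ)/def2-SVP in the gas phase that comes to 35.0 kcal/mol. Treating the low modes after Grimme gives a barrier in free energy (low modes after Grimme, 1 atm) above the reactant at its lowest located minimum at ωB97M-V/def2-TZVP//B3LYP-D3(BJ)/def2-SVP in the gas phase that comes to 35.3 kcal/mol. The standard state comes last, and the harmonic treatment ends at a barrier in free energy (harmonic, 1 M) above the reactant at its lowest located minimum at ωB97M-V/def2-TZVP//B3LYP-D3(BJ)/def2-SVP in the gas phase that comes to 35.0 kcal/mol. The treatment of the low modes after Grimme ends at a barrier in free energy (low modes after Grimme, 1 M) above the reactant at its lowest located minimum at ωB97M-V/def2-TZVP//B3LYP-D3(BJ)/def2-SVP in the gas phase that comes to 35.3 kcal/mol.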